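A: The forecaster had the structures, the bonds that change, the level and the medium in front of it. It had no number of the calculation, neither an energy nor a length. The step as drawn is `CO[C:10]1=[CH:3][C@:9]2(C)[CH:2]=[CH:1][C@H:7]1[O:6][C:5]2=O>>CO[c:10]1[cH:7][cH:1][cH:2][c:9](C)[cH:3]1.O=[C:5]=[O:6]`. The step drawn here, read from left to right, is a retro-Diels-Alder loss of carbon dioxide from the bicyclic adduct of a 2-pyrone and an alkyne.

B: What can anyone read off that drawing?

A: The six-membered carbocycle runs through C9, C3, C10, C7, C1 and C2, with double bonds drawn at C3-C10 and C2-C1. C5 and O6 make up the lactone bridge across it. The bridge spans C9, which carries the methyl group, and C7, the neighbour of C10, which carries the methoxy group. C9-C5 and C7-O6 break, the bridge leaves as carbon dioxide, and the carbocycle ends up as a benzene ring.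

B: Where did the forecaster go from there?

A: The forecaster reasoned that a new benzene ring and carbon dioxide would give a large driving force. It concluded that the transition state should be early, with the breaking bonds stretched.

B: And the two lengths?

A: The forecaster judged C7-O6 to be the weaker bond. It mistakenly expected positive character at C7 to spread through the diene to the methoxy-bearing carbon, whereas conjugation carries such charge to C3 and C2, not to C10. The forecaster thought C9-C5 stiffer, and it expected C7-O6 to be the longer of the two at the transition state.

B: What about the height of the barrier?

A: The forecaster reasoned that two sigma bonds would have to break against a ring stabilization present only in part at the transition state. It expected the methoxy group and the incipient ring to lower the cost.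

B: Now the calculation. How high is the climb?

A: What follows is electronic energy at PBE0-D3(BJ)/def2-SVP on geometries from B3LYP-D3(BJ)/def2-SVP in the gas phase wherever nothing else is named, with each barrier counted from the minimum at the reactant end of the path. The calculation gives a barrier in electronic energy above the minimum at the reactant end of the path at PBE0-D3(BJ)/def2-SVP//B3LYP-D3(BJ)/def2-SVP in the gas phase that comes to 19.8 kcal/mol. The blind forecast of 26.0 kcal/mol for the barrier in electronic energy above the minimum at the reactant end of the path at PBE0-D3(BJ)/def2-SVP//B3LYP-D3(BJ)/def2-SVP in the gas phase came out 6.2 kcal/mol too high.

B: And the far end of the path?

A: There the calculation has a reaction energy of -43.8 kcal/mol in electronic energy between the minima at the two ends of the path at PBE0-D3(BJ)/def2-SVP//B3LYP-D3(BJ)/def2-SVP in the gas phase.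

B: Take the carbon-carbon bond next.

A: The path takes it from C9-C5 at 1.56 Å at the reactant end of the path to C9-C5 at 1.77 Å at the transition state. The forecast of 1.95 Å for C9-C5 came out 0.18 Å too long.

B: And the carbon-oxygen bond?

A: The optimised structures have C7-O6 at 1.46 Å at the reactant end of the path and C7-O6 at 1.92 Å at the transition state. The forecast of 2.15 Å for C7-O6 came out 0.23 Å too long. For the next question, by bond order is meant the Wiberg bond order in the IAO basis, by charge the IAO charge, at B3LYP-D3(BJ)/def2-SVP.

B: What do the ring and the departing bridge look like at the saddle point?

A: Inside the ring the calculation has a C2-C1 bond order of 1.69 at the transition state and a C3-C10 bond order of 1.62. In the bridge it has an O6-C5 bond order of 1.40.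

B: How far have the two breaking bonds come?

A: The bond order of C9-C5 at the transition state, 0.63, is larger than that of C7-O6, 0.46. C9-C5 has made 30% of its change in bond order at the transition state, and C7-O6 has made 49% of its change in bond order. At the transition state, C7-O6 is further along than C9-C5. The structure carries a synchronicity of 0.75 at the transition state.

B: Is there any intermediate stage along the way?

A: Along the path the bonds change in one stage. The two breaking bonds have made 40% of their change in bond order on average at the transition state. The blind forecast that the transition state would be early holds: this is an early transition state.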